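Question: for the loss of ethane from the propyl ester of N-hydroxycarbamic acid, what do the atomic charges and the bond orders show at the two ends of the path and at the transition state, and how high is the barrier?

The reactant is a straight propyl chain joined through an oxygen atom to a carbonyl carbon, which in turn carries a nitrogen with a hydroxyl group. The whole step, with labels on the reacting atoms, is `C[CH2:1][CH2:4][O:6]C(=O)NO>>[H]/[C-:4]=[O+:6]/C(=O)NO.C[CH3:1]`. C4 is the methylene carbon of the chain that is attached to the ester oxygen O6. H4 is one of the two hydrogens on C4. C1 is the middle carbon of the chain, the neighbour of C4 on the side away from the oxygen, and it carries the terminal methyl group. Reading forward from the drawing, C4-C1 breaks and C4-H4 breaks, while C1-H4 forms. C1 leaves with its methyl group and with H4 as ethane, `C[CH3:1]`. What remains is `[H]/[C-:4]=[O+:6]/C(=O)NO`, in which C4 keeps one hydrogen and is drawn with a formal negative charge beside a formally positive O6, and C4-O6 rises to a double bond. At the transition state C1, H4 and C4 make up a ring of three atoms, and O6 stands outside it.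

What do the two ends of the path look like? In the calculation, at the product end of the path the product molecules lie side by side in one complex.

How is the charge spread over the four named atoms along the way?

Reactant end of the path, transition state, product end: in that order, the named atoms' IAO charges, at B3LYP-D3(BJ)/def2-SVP, in e: O6 -0.34, -0.31, -0.22; C4 -0.03, -0.20, -0.10; H4 0.11, 0.19, 0.12; C1 -0.23, -0.27, -0.37.

C4 is the atom that gives up both a carbon neighbour and a hydrogen and keeps only O6 and one hydrogen. For this atom, C4 is more negative at the transition state than at either end of the path: by 0.17 e than at the reactant end, by 0.10 e than at the product end. For the four atoms as a group, taken together, the named atoms bear more charge, whatever its sign, at the transition state than at either end of the path.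

How far has each of the changing bonds come at the saddle point?

The Wiberg bond orders (IAO basis, at B3LYP-D3(BJ)/def2-SVP) of the bonds that change, each at the reactant end of the path, at the transition state and at the product end: C1-H4 0.00, 0.33, 0.95; C4-H4 0.94, 0.60, 0.02; C4-C1 1.01, 0.52, 0.02; C4-O6 0.92, 1.11, 1.50.

Three of these bonds meet in the ring of C1, H4 and C4. How evenly do they share the change? By the computed bond orders, the synchronicity at the transition state is 0.89: it is counted only over the bonds that form or break (C1-H4, C4-H4 and C4-C1), not over those that only change their order, and 1 would mean that all of them have gone through the same share of their change in bond order.

What does the step cost? The climb to the transition state comes out as a barrier of 87.5 kcal/mol in electronic energy above the minimum at the reactant end of the path at ωB97M-V/def2-TZVP//B3LYP-D3(BJ)/def2-SVP in the gas phase.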